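`CC(=O)/[CH:9]=[N+:4](/C)[O-:5].CO[CH:8]=[CH2:2]>>CO[C@@H:8]1[O:5][N:4](C)[C@H:9](C(C)=O)[CH2:2]1`

`CC(=O)/[CH:9]=[N+:4](/C)[O-:5].N#CC[CH:8]=[CH2:2]>>CC(=O)[C@@H:9]1[N:4](C)[O:5][C@H:8](CC#N)[CH2:2]1`

One class holds both reactions shown: taken from left to right as drawn, either one is a 1,3-dipolar cycloaddition of a nitrone to an alkene.

Same in the methoxy member and the cyanomethyl member: one partner on the left-hand side is the identical nitrone, with an acetyl group on C9, a methyl group on N4, a positive charge on N4, a negative charge on O5, and a double bond between C9 and N4. The other partner is a terminal alkene, with C2 as its methylene end and C8 as the carbon that carries the substituent. In both members the right-hand side is one molecule, a five-membered ring of O5, N4, C9, C2 and C8: one oxygen, one nitrogen, three carbons. Two bonds are new there: C9-C2 forms and O5-C8 forms. C9-N4 drops to a single bond, C2-C8 drops to a single bond, and the formal charges on N4 and O5 are gone. The one changed group is the substituent on C8. In the methoxy member it is the methoxy group, bound to C8 through its oxygen. In the cyanomethyl member it is the cyanomethyl group, bound to C8 through its methylene carbon, with the cyano group one atom further off. On the left-hand side the group sits directly on C8, an alkene carbon whose bonds change; on the right-hand side it sits on the same atom, the ring carbon bonded to O5 and C2.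

For both members the reaction energy is taken between the separate, relaxed molecules of the two sides, right-hand side less left-hand side; what is compared throughout is the reaction energy at B3LYP-D3(BJ)/def2-SVP in the gas phase; two reaction energies within 1.0 kcal/mol of each other are too close to call; otherwise the more negative one is named as the lower; the same structures, optimised at B3LYP-D3(BJ)/def2-SVP, are used for both kinds of energy, and the harmonic frequencies come from that level; in the free energies the temperature is 298.15 K and each molecule is an ideal gas at 1 atm; both reactions join two molecules into one; the entropy lost with the free motion of two molecules enters only the free energy, with a plus sign.

The reaction energies in electronic energy are -31.6 kcal/mol (the methoxy member) and -30.8 kcal/mol (the cyanomethyl member), 0.8 kcal/mol from each other: no lower member is named.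

In free energy the methoxy member shows a reaction energy of -15.2 kcal/mol, the cyanomethyl member one of -13.9 kcal/mol, so that the methoxy member lies 1.3 kcal/mol lower.

The difference, the cyanomethyl member's reaction energy less the methoxy member's, is what a formal exchange would cost or give: the cyanomethyl member's reaction forwards together with the methoxy member's backwards.

The step from electronic energy to free energy changes the reaction energy of the methoxy member by +16.4 kcal/mol and that of the cyanomethyl member by +16.9 kcal/mol; the difference between the two changes by 0.5 kcal/mol, from +0.8 kcal/mol to +1.3 kcal/mol.

For 542 counted pairs from 654 reactions of the class, 0.5 kcal/mol is the median size of a difference's change, 17.4 kcal/mol that of a reaction energy's shift; in eight pairs out of ten the change is 1.0 kcal/mol or less; of 389 pairs with a lower member in electronic energy, that member is still the lower in free energy in 361, the other one in none, and the call is too close in 28; the pairs counted for the class include this pair.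

In the case of one more pair from this class, the difference in free energy can be put equal to the one in electronic energy, a rule that is off by 1.0 kcal/mol or less eight times out of ten; the ranking is kept in 361 of 389 ranked pairs; one reaction energy alone shifts by 17.4 kcal/mol in the median, at least double the 0.5 kcal/mol of a difference; whether the harmonic treatment is right in itself, these counts do not say.

This pair's own difference changes by 0.5 kcal/mol between the two settings, within the rule's 1.0 kcal/mol; no ranking can be given in electronic energy; in free energy the methoxy member is the lower.

How often such an estimate holds was counted on some computed cases of the class; for further cases it may hold less often.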